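`[CH:3]#[N+:6][CH2-:8].C/[CH:2]=[CH:7]\OC(F)(F)F`

I start with what stays the same. Both reactions use the same partner, `C/C=C\OC(F)(F)F`. Both also use the same three-atom chain, C3, N6, C8. The hydrogen member is drawn like this: `[CH:3]#[N+:6][CH2-:8].C/[CH:2]=[CH:7]\OC(F)(F)F>>C[C@@H:2]1[CH2:8][N:6]=[CH:3][C@@H:7]1OC(F)(F)F`. I read the bonds off the drawing. Two bonds form, C3-C7 and C8-C2. The C7-C2 double bond drops to a single bond, and the C3-N6 triple bond drops to a double bond. The product holds a five-membered ring.

Now the one change. The hydrogen member has hydrogen on C3. The phenyl member has a phenyl group there, in `[CH2-:8][N+:6]#[C:3]c1ccccc1`. Nothing else differs. C3 gains a bond in this step, so the group stands directly on a reacting atom. C8 sits at the other end of the chain, with N6 between them.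

Two questions are open. What does the phenyl group do to the barrier? What does it do at the transition state? I need a common footing for the energies. The setting, unless another is named: electronic energy, ωB97M-V/def2-TZVP//B3LYP-D3(BJ)/def2-SVP, the gas phase, with a barrier measured from the separated molecules. I take the barrier now: going from the hydrogen member to the phenyl member lowers the barrier in electronic energy above the separated molecules at ωB97M-V/def2-TZVP//B3LYP-D3(BJ)/def2-SVP in the gas phase by 1.9 kcal/mol, from 9.6 kcal/mol to 7.7 kcal/mol.

On to the transition states, one member at a time. Charges are IAO charges and bond orders are Wiberg bond orders in the IAO basis, at B3LYP-D3(BJ)/def2-SVP. I start with C3-C7, the new bond on the carbon that carries the group. Its counterpart is C8-C2, at the other end of the chain. Has one of them come further than the other? At the transition state of the hydrogen member, C8-C2 and C3-C7 are about equally far along. The phenyl member gets the same question: at the transition state of the phenyl member, C8-C2 and C3-C7 are about equally far along. Now I set the two members side by side: the two members are about the same in the share of its change in bond order that C3-C7 has made, the share of its change in bond order that C8-C2 has made, the charge on C7 and the charge on C2, all at the transition state. How far along the path does the saddle point sit? In the calculation, the transition state is early in both members.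

That leaves the ends of the chain. C3 carries the group, and I look at its charge now: the charge on C3 at the transition state of the hydrogen member, -0.12 e, is more negative than that at the transition state of the phenyl member, 0.05 e. Then I go to the other end, C8: the charge on C8 at the transition state of the hydrogen member, -0.22 e, is more positive than that at the transition state of the phenyl member, -0.25 e.

Where does the step end? The computed energies of the two sides say that the reaction energy in electronic energy between the separate, relaxed molecules of the two sides at ωB97M-V/def2-TZVP//B3LYP-D3(BJ)/def2-SVP in the gas phase for the phenyl member, -76.4 kcal/mol, is lower than that for the hydrogen member, -74.7 kcal/mol. I close with the second computed pair of barriers: the barrier in electronic energy above the separated molecules at B3LYP-D3(BJ)/def2-SVP in the gas phase for the phenyl member, 4.0 kcal/mol, is lower than that for the hydrogen member, 6.3 kcal/mol.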